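Student: In the step `CC[C@]1(C(=O)OC)C[C@@H:4]2[CH:1]=[N:7][C@H:6]1[N:8]=[N:2]2>>CC[C@]1(C(=O)OC)C[CH:4]=[CH:1][N:7]=[CH:6]1.[N:2]#[N:8]`, how high is the barrier, and what does the transition state look like?

Tutor: The forecaster pictured a bicycle with three two-atom bridges between C4 and C6, and it thought that the bridge of N2 and N8 would leave as dinitrogen. As drawn, from left to right, this step is a retro-Diels-Alder loss of dinitrogen from the bicyclic adduct of an azine and an alkene.

Take it slowly, and read only the drawing at this stage. One bridge is the pair N2 and N8, joined by a double bond. A second bridge is C1 and N7, also joined by a double bond. The third bridge is a methylene carbon attached to C4 and a quaternary carbon attached to C6, and that quaternary carbon carries an ethyl group and a methyl ester. Two bonds break, C4-N2 and N8-C6. The two nitrogens leave as one molecule, and a six-membered ring stays behind. In that ring, C4-C1 rises to a double bond, C6-N7 rises to a double bond, and N7-C1 drops to a single bond.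

Now follow the forecaster's argument. The forecaster reasoned that this loss should have a strong driving force. It argued that free dinitrogen would bring a new triple bond, and that the ring left behind would gain conjugation. From that driving force it inferred a figure for the barrier.

Next come the two bonds that break. C6 is bonded to both N7 and N8. C4 is bonded to C1, the methylene carbon and N2. The forecaster judged the two breaking bonds to be unequal. It reasoned that positive character developing on C6 should find help in the lone pair of N7. It thought that C4 would get less help. It expected N8-C6 to be the longer of the two at the transition state, and it guessed a length for each bond. It reasoned that so strong a driving force should place the transition state nearer the reactant than the product, and it concluded that the transition state would be early.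

Now we can go to the calculation, beginning with the energy. What follows is electronic energy at ωB97X-D/def2-TZVP on geometries from B3LYP-D3(BJ)/def2-SVP in the gas phase, with each barrier counted from the reactant at its lowest located minimum, wherever nothing else is named. Across the whole step the calculation gives a -33.7 kcal/mol reaction energy at ωB97X-D/def2-TZVP//B3LYP-D3(BJ)/def2-SVP in the gas phase, in electronic energy, between the separate, relaxed molecules of the two sides. The climb to the transition state comes out as a barrier of 11.2 kcal/mol at ωB97X-D/def2-TZVP//B3LYP-D3(BJ)/def2-SVP in the gas phase, in electronic energy, above the reactant at its lowest located minimum. The blind forecast of 22.0 kcal/mol for the barrier in electronic energy above the reactant at its lowest located minimum at ωB97X-D/def2-TZVP//B3LYP-D3(BJ)/def2-SVP in the gas phase was 10.8 kcal/mol too high.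

Let us look at the saddle point itself. The optimised structure has a single imaginary frequency of 508i cm-1, and the path runs in one stage.

The bond on the C4 side shows a C4-N2 distance of 1.51 Å at the reactant end of the path and a C4-N2 distance of 1.85 Å at the transition state. The forecast of 1.95 Å for C4-N2 was 0.10 Å too long, which counts as a hit. The bond on the C6 side shows an N8-C6 distance of 1.51 Å at the reactant end of the path and an N8-C6 distance of 1.79 Å at the transition state. The forecast of 2.30 Å for N8-C6 was 0.51 Å too long. Side by side, C4-N2 at the transition state, 1.85 Å, is longer than N8-C6, 1.79 Å. Look also at how the atoms move: C4-N2 makes up 57% of the stretching of the two breaking bonds in the imaginary mode, and N8-C6 makes up 43% of the stretching of the two breaking bonds in the imaginary mode. Along the path C4-N2 and N8-C6 change together.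

We turn from lengths to bond orders. Bond orders are Wiberg bond orders in the IAO basis and charges are IAO charges, at B3LYP-D3(BJ)/def2-SVP. The two breaking bonds show a C4-N2 bond order of 0.56 at the transition state and an N8-C6 bond order of 0.59. The leaving pair of nitrogens shows an N2-N8 bond order of 2.33. The ring bonds show a C4-C1 bond order of 1.26, a C6-N7 bond order of 1.28 and an N7-C1 bond order of 1.57. Counted as progress, C4-N2 stands at 40% of its change in bond order, and N8-C6 stands at 37% of its change in bond order. The two breaking bonds have made 39% of their change in bond order on average. C4-N2 and N8-C6 are about equally far along at the transition state. The blind forecast that the transition state would be early holds: this is an early transition state.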